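In `C[C:9]#[N+:10][CH-:2]/[CH:8]=[C:4](/CC#N)[CH3:1]>>C/[CH:9]=[N:10]/[CH:2]=[CH:8]\[C:4](CC#N)=[CH2:1]`, C9 is the nitrile carbon: it carries a methyl group and is joined to N10, which bears the formal positive charge. N10 is joined to C2, a carbon with one hydrogen and the formal negative charge. C2 is joined to C8, and C8 is doubly bonded to C4. C4 carries a cyanomethyl group and the methyl carbon C1, which holds H1. The chain from C1 to C9 runs through C4, C8, C2 and N10, six atoms counted with both ends.

As drawn, from left to right, this step is a [1,6] shift of hydrogen from a methyl group, cis to the dipole on the far carbon of the vinyl group, to the nitrile carbon of a C-vinyl nitrile ylide, giving a 2-azatriene.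

Which bonds must change? H1-C9 forms and H1-C1 breaks. In the drawn product, C1-C4 rises to a double bond, C8-C2 rises to a double bond, C4-C8 drops to a single bond and C9-N10 drops from a triple to a double bond. C9 now holds the former H1 beside its methyl group, and C1 has become a terminal methylene on C4.

How high is the barrier to this shift, and how far does its number differ from level to level? The saddle point and the minima on both sides were optimised at B3LYP-D3(BJ)/def2-SVP, and every other level here is a single point on those geometries. The setting, unless another is named: electronic energy, B3LYP-D3(BJ)/def2-SVP, the gas phase, with a barrier measured from the reactant at its lowest located minimum. For the passage of H1 from C1 to C9, the calculation finds a barrier of 12.6 kcal/mol at B3LYP-D3(BJ)/def2-SVP in the gas phase, in electronic energy, above the reactant at its lowest located minimum.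

What do the other two levels give on those structures? The first of them yields a barrier of 14.1 kcal/mol at B3LYP-D3(BJ)/def2-TZVP//B3LYP-D3(BJ)/def2-SVP in the gas phase, in electronic energy, above the reactant at its lowest located minimum. The second yields a barrier of 13.6 kcal/mol at ωB97X-D/6-311+G(d,p)//B3LYP-D3(BJ)/def2-SVP in the gas phase, in electronic energy, above the reactant at its lowest located minimum.

Where does the product lie against the reactant? The geometry's own level places it at a reaction energy of -23.6 kcal/mol at B3LYP-D3(BJ)/def2-SVP in the gas phase, in electronic energy, between the reactant and the product, each at its lowest located minimum. The next single point returns a reaction energy of -24.2 kcal/mol at B3LYP-D3(BJ)/def2-TZVP//B3LYP-D3(BJ)/def2-SVP in the gas phase, in electronic energy, between the reactant and the product, each at its lowest located minimum. The remaining one returns a reaction energy of -26.7 kcal/mol at ωB97X-D/6-311+G(d,p)//B3LYP-D3(BJ)/def2-SVP in the gas phase, in electronic energy, between the reactant and the product, each at its lowest located minimum.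

How far does each single-point barrier stand from the one at the geometry's own level? Taking the levels in the same order, in electronic energy in the gas phase, the change from B3LYP-D3(BJ)/def2-SVP to B3LYP-D3(BJ)/def2-TZVP//B3LYP-D3(BJ)/def2-SVP raises the barrier, counted from the reactant at its lowest located minimum, by 1.5 kcal/mol. For the remaining level, in electronic energy in the gas phase, the change from B3LYP-D3(BJ)/def2-SVP to ωB97X-D/6-311+G(d,p)//B3LYP-D3(BJ)/def2-SVP moves the barrier, counted from the reactant at its lowest located minimum, by 1.0 kcal/mol: the two values count as about the same.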